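`c1ccc(/[CH:5]=[CH:1]\[CH2:2][SiH3:3])cc1`

A phenyl ring sits on C5 and three hydrogens sit on Si3 in the reaction `c1ccc(/[CH:5]=[CH:1]\[CH2:2][SiH3:3])cc1>>c1ccc([C@H:5]([SiH3:3])[CH:1]=[CH2:2])cc1`. Besides the phenyl ring, C5 carries one hydrogen; C1 carries one hydrogen, and C2 is a methylene group holding the silyl group. The starting molecule is an allylsilane: C5 and C1 share the double bond, drawn with the phenyl ring and C2 cis across it, and Si3 stands on C2, one atom along from that double bond. The only carbon on silicon is C2. The silyl group moves from one end of the three-carbon chain to the other: the Si3-C2 bond breaks and the Si3-C5 bond forms. The double bond shifts as well: C2-C1 rises to a double bond and C1-C5 drops to a single bond. What is new in the product is the silicon on C5, which makes that carbon a stereocentre, drawn as a single hand, and a terminal vinyl group made of C1 and C2.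

For this reaction's class there is a card (a summary in numbers, counted over reactions of one class), made from 33 reactions that we computed ourselves; as drawn, each is a 1,3-silyl shift of an allylsilane; without exception they start from an (E)- or (Z)-3-substituted allylsilane with three hydrogens on silicon, an (E)-3-substituted allyldimethylsilane, or an (E)-crotylsilane with two hydrogens and an aryl or tert-butyl group on silicon. A barrier counts from the minimum at the reactant end of the path; all energies are electronic, at ωB97M-V/def2-TZVP//B3LYP-D3(BJ)/def2-SVP in the gas phase. From 45.4 kcal/mol to 49.9 kcal/mol run the middle eight tenths of the card's barriers; the median of all is 47.1 kcal/mol. How far the median of the others carries as an estimate, the members show: left out in turn and given it, they are missed by 1.8 kcal/mol on the mean; for 76% of them it lies within two kcal/mol. This reaction's own estimate, made without it, is 47.0 kcal/mol. This reaction's own calculation finds a barrier of 47.9 kcal/mol. The range of eight in ten of the card's barriers has this one inside it. The estimate came out 0.9 kcal/mol too low, a miss smaller than the card's mean error of 1.8 kcal/mol. At the saddle point, in eight of ten of the card's reactions Si3-C5 measures between 2.29 Å and 2.40 Å; the card's estimate is 2.36 Å, the calculated length 2.40 Å; in eight of ten of the card's reactions Si3-C2 measures between 2.33 Å and 2.49 Å; the card's estimate is 2.37 Å, the calculated length 2.41 Å.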